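How far off was a forecast made from the structures alone for this reaction, and in which direction?

Let us begin with what the forecaster could see, and what it could not. It saw the two structures and the bonds that change, and it saw no number from the calculation, neither an energy nor a length. You can stand where it stood. Here is the reaction as drawn: `FC(F)(F)[C:3]([CH:6]=[CH2:8])=[CH2:7].c1cc(C[CH:1]=[O:4])co1>>FC(F)(F)[C:3]1=[CH:6][CH2:8][C@H:1](Cc2ccoc2)[O:4][CH2:7]1`. As drawn, from left to right, this step is a hetero-Diels-Alder reaction of a diene with a heterodienophile. Partner A is `[CH2:8]=[CH:6][C:3](=[CH2:7])C(F)(F)F`, which bears C3, C6, C7 and C8, and partner B is `[O:4]=[CH:1]Cc1ccoc1`, which bears C1 and O4.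

Take the structures slowly. In partner A, C3 carries the trifluoromethyl group and has a double bond to C7, and its neighbour C6 has a double bond to C8. So the chain C7, C3, C6, C8 has two open ends, C7 and C8. In partner B, C1 is the aldehyde carbon, double-bonded to O4, and a methylene group links it to a furan ring that stays untouched in the drawing. Two bonds form: C8-C1 and C7-O4. They close a six-membered ring that holds one oxygen atom. In the drawn product C6-C3 rises to a double bond, C8-C6 drops to a single bond, C3-C7 drops to a single bond and C1-O4 drops to a single bond.

That much anyone can read from the page. The rest of the forecast was reasoning. The forecaster reasoned that the trifluoromethyl group would make this diene electron-poor, where an electron-rich one would suit a carbonyl. It reasoned that this mismatch would push the barrier up for an uncatalysed aldehyde. The forecaster reasoned that the carbonyl carbon would be the electrophilic site and that the oxygen would be a poor nucleophile. It expected the trifluoromethyl group to draw density away from C7 and hold back C7-O4. It expected C8-C1 to be clearly the shorter of the two at the transition state and C7-O4 to stay long. The forecaster concluded that the transition state as a whole would be central.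

Now we can turn to the calculation and take one question at a time. What follows is electronic energy at B3LYP-D3(BJ)/def2-TZVP on geometries from B3LYP-D3(BJ)/def2-SVP in the gas phase, with each barrier counted from the separated molecules, wherever nothing else is named. The transition state computed for this step is the exo one. How high is the climb? In the calculation, the opening figure is a barrier of 18.4 kcal/mol at B3LYP-D3(BJ)/def2-SVP in the gas phase, in electronic energy, above the separated molecules. Beside it comes a barrier of 21.5 kcal/mol at B3LYP-D3(BJ)/def2-TZVP//B3LYP-D3(BJ)/def2-SVP in the gas phase, in electronic energy, above the separated molecules. The blind forecast of 31.0 kcal/mol for the barrier in electronic energy above the separated molecules at B3LYP-D3(BJ)/def2-TZVP//B3LYP-D3(BJ)/def2-SVP in the gas phase came out 9.5 kcal/mol too high. The step as a whole comes with a -23.5 kcal/mol reaction energy at B3LYP-D3(BJ)/def2-TZVP//B3LYP-D3(BJ)/def2-SVP in the gas phase, in electronic energy, between the separate, relaxed molecules of the two sides.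

Next we can ask what each partner pays at the saddle point. The electronic distortion energy of partner A at B3LYP-D3(BJ)/def2-SVP in the gas phase, 25.1 kcal/mol, is larger than that of partner B, 14.5 kcal/mol. Opposite these stands an electronic interaction energy of -21.3 kcal/mol between the two distorted partners at the transition state at B3LYP-D3(BJ)/def2-SVP in the gas phase.

Let us look at the geometry of the saddle point, one forming bond at a time. The optimised structure has C8-C1 at 2.08 Å at the transition state. The forecast of 2.10 Å for C8-C1 came out 0.02 Å too long, which counts as a hit. The path ends with C8-C1 at 1.53 Å at the product end of the path. Now the other forming bond. The same structure has C7-O4 at 1.99 Å at the transition state. The forecast of 2.50 Å for C7-O4 came out 0.51 Å too long. The closed ring then has C7-O4 at 1.40 Å at the product end of the path.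

To follow the bonds beyond their lengths, we need one more convention. The charges are IAO charges and the bond orders are of Wiberg's kind, in the IAO basis, at B3LYP-D3(BJ)/def2-SVP. Along the path the bonds change in one stage. The bond order of C8-C1 at the transition state, 0.44, is larger than that of C7-O4, 0.38. The four carbons of partner A show a C6-C3 bond order of 1.37 at the transition state, a C8-C6 bond order of 1.45 and a C3-C7 bond order of 1.43. In partner B we find a C1-O4 bond order of 1.44. Between the two partners, partner A has given up 0.16 e of charge at the transition state, and partner B has taken up 0.16 e of charge at the transition state.

How far along are the forming bonds? C8-C1 has covered 45% of the way to its product bond order at the transition state, and C7-O4 has covered 39% of the way to its product bond order. The two forming bonds have made 42% of their change in bond order on average. The blind forecast that the transition state would be central holds: the saddle point is central. With the geometries unchanged, a better level, ωB97M-V/def2-TZVP, gives this step a barrier of 23.5 kcal/mol and a reaction energy of -30.5 kcal/mol.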